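The forecaster could see the two structures, the bonds that change, the level, the medium and the question asked. It could see no number of the calculation. The step as drawn is `COC(=O)[c:7]1[n:6][cH:10][cH:3][n:9][n:4]1.C[C:8](C)=[CH2:2]>>COC(=O)[C@@:7]12[N:6]=[CH:10][C@@H:3]([N:9]=[N:4]1)[C:8](C)(C)[CH2:2]2`. As drawn, from left to right, this step is a Diels-Alder reaction of an azine with an alkene. Partner A is `COC(=O)[c:7]1[n:6][cH:10][cH:3][n:9][n:4]1`, which bears C3, N4, N6, C7, N9 and C10, and partner B is `[CH2:2]=[C:8](C)C`, which bears C2 and C8. In the ring of partner A, C7 lies between N6 and N4 and carries the ester group, while C3 lies between C10 and N9. In partner B, C2 is a methylene end and C8 carries two methyl groups. Two bonds form, C7-C2 and C3-C8.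

What could be reasoned from that alone? The forecaster reasoned that the ester on C7 would lower the lowest empty orbital of the ring and that the alkene would supply the electrons. The forecaster thought C7 the most electrophilic site of the ring, with two nitrogens flanking it. It reasoned that the methyl groups on C8 would push electron density toward C2. The forecaster expected C7-C2 to be considerably advanced at the transition state, driven by that charge match. It expected C3-C8 to stay distant since the two methyl groups should hinder it and the polar drive there should be weaker. The forecaster reasoned that the ring would have to give up stabilization on forming the bicyclic adduct, and that the ester and the methyl groups would narrow the frontier gap. The forecaster inferred a value for the barrier from these points, counted from the encounter complex. The forecaster judged the transition state central on the path, and it pictured C7 as substantially pyramidalized there.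

Each of those claims needs its own evidence, so what do the separate partners offer? Partner B has the HOMO of partner B at -6.7 eV at B3LYP-D3(BJ)/def2-SVP, and partner A has the LUMO of partner A at -2.5 eV at B3LYP-D3(BJ)/def2-SVP. Which pairing of filled and empty orbitals lies closer? The gap from the HOMO of partner A to the LUMO of partner B at B3LYP-D3(BJ)/def2-SVP, 7.3 eV, is larger than the gap from the HOMO of partner B to the LUMO of partner A at B3LYP-D3(BJ)/def2-SVP, 4.2 eV.

Does one saddle point link the two ends of the path at all? The calculation locates one with a single imaginary frequency of 470i cm-1, and along the path the bonds change in one stage. How is that motion shared between the new bonds? C7-C2 makes up 53% of the stretching of the two forming bonds in the imaginary mode, and C3-C8 makes up 47% of the stretching of the two forming bonds in the imaginary mode.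

How close are C7 and C2 at that point? The optimised structure has C7-C2 measuring 2.09 Å at the transition state. The forecast of 2.15 Å for C7-C2 came out 0.06 Å too long, which counts as a hit. And how close are C3 and C8? That geometry also contains C3-C8 measuring 2.18 Å. The forecast of 2.55 Å for C3-C8 came out 0.37 Å too long. For scale, the finished bonds appear as C7-C2 measuring 1.56 Å at the product end of the path and C3-C8 measuring 1.58 Å.

What does it cost to reach that geometry? The level is ωB97M-V/def2-TZVP//B3LYP-D3(BJ)/def2-SVP in the gas phase, the energies are given in electronic energy and a barrier is counted from the complex of the two partners, unless something else is named. The electronic distortion energy of partner B at B3LYP-D3(BJ)/def2-SVP in the gas phase, 14.3 kcal/mol, is smaller than that of partner A, 24.5 kcal/mol. Set against those costs stands an electronic interaction energy of -24.5 kcal/mol between the two distorted partners at the transition state at B3LYP-D3(BJ)/def2-SVP in the gas phase. How high is the climb, then? From the separated molecules, the computed figure is a barrier that comes to 14.2 kcal/mol in electronic energy above the separated molecules at B3LYP-D3(BJ)/def2-SVP in the gas phase. From the complex, the calculation arrives at a barrier that comes to 23.8 kcal/mol in electronic energy above the complex of the two partners at ωB97M-V/def2-TZVP//B3LYP-D3(BJ)/def2-SVP in the gas phase. The blind forecast of 22.0 kcal/mol for the barrier in electronic energy above the complex of the two partners at ωB97M-V/def2-TZVP//B3LYP-D3(BJ)/def2-SVP in the gas phase came out 1.8 kcal/mol too low, which counts as a hit. And what lies at the far end of the path? Next comes a -13.8 kcal/mol reaction energy in electronic energy between the minima at the two ends of the path at ωB97M-V/def2-TZVP//B3LYP-D3(BJ)/def2-SVP in the gas phase.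

One question remains: how far have the bonds come at the saddle point? Charges are IAO charges and bond orders are Wiberg bond orders in the IAO basis, at B3LYP-D3(BJ)/def2-SVP. The two new bonds stand at C7-C2 with a bond order of 0.42 at the transition state and C3-C8 with a bond order of 0.37. C7-C2 has made 45% of its change in bond order, and C3-C8 has made 40% of its change in bond order. On average the two forming bonds stand at 42% of their change in bond order. The pair comes with a synchronicity of 0.95 at the transition state. Elsewhere in the reacting atoms the structure has N4-N9 with a bond order of 1.65 at the transition state, N6-C10 with a bond order of 1.63 and C2-C8 with a bond order of 1.42. Where on the path does this place the saddle point? The blind forecast that the transition state would be central holds: the transition state is central.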